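`C[C:9](=O)[C:4](N)(N)[C:8](C)=[CH2:3]`

The step has to make the bond C3-C9 and to break the bond C4-C9. In the reactant `C[C:9](=O)[C:4](N)(N)[C:8](C)=[CH2:3]` the acetyl carbon C9 is attached to C4, the carbon that carries the two amino groups. C4 is in turn joined to C8, which bears a methyl group and the terminal methylene C3. In the product `C[C:9](=O)[CH2:3][C:8](C)=[C:4](N)N` the acetyl group stands on C3, and C4 keeps both amino groups. As drawn, C3-C8 drops to a single bond, while C4-C8 rises to a double bond. The acetyl group thus travels from one end of the three-carbon unit C4, C8, C3 to the other end. At the saddle point the reacting atoms C9, C4, C8 and C3 form a ring of four atoms.

The saddle point and the minima on both sides of it were optimised once, and every further level enters as a single point on those structures. How high is the barrier of this acetyl shift at the level of the optimisation? How does the number respond when the level is exchanged? For the convention of the energies, the level is B3LYP-D3(BJ)/def2-SVP in the gas phase and the energies are given in electronic energy, unless something else is named; a barrier is counted from the minimum at the reactant end of the path. For the climb to the saddle point the calculation gives a barrier of 53.6 kcal/mol in electronic energy above the minimum at the reactant end of the path at B3LYP-D3(BJ)/def2-SVP in the gas phase. Between the two end points it finds a reaction energy in electronic energy between the minima at the two ends of the path at B3LYP-D3(BJ)/def2-SVP in the gas phase that comes to -7.3 kcal/mol.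

The next level carries the same functional name and the same basis set name. The computed result there is a barrier of 53.8 kcal/mol in electronic energy above the minimum at the reactant end of the path at B3LYP/def2-SVP//B3LYP-D3(BJ)/def2-SVP in the gas phase. As for the shift, going from B3LYP-D3(BJ)/def2-SVP to B3LYP/def2-SVP//B3LYP-D3(BJ)/def2-SVP, in electronic energy in the gas phase, moves the barrier, counted from the minimum at the reactant end of the path, by 0.3 kcal/mol, which counts as about the same. The two minima are separated by a reaction energy in electronic energy between the minima at the two ends of the path at B3LYP/def2-SVP//B3LYP-D3(BJ)/def2-SVP in the gas phase that comes to -8.7 kcal/mol.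

The remaining level differs in both names. The single points yield a barrier of 58.5 kcal/mol in electronic energy above the minimum at the reactant end of the path at ωB97M-V/def2-TZVP//B3LYP-D3(BJ)/def2-SVP in the gas phase. The end points of the path show a reaction energy in electronic energy between the minima at the two ends of the path at ωB97M-V/def2-TZVP//B3LYP-D3(BJ)/def2-SVP in the gas phase that comes to -4.9 kcal/mol. Set against the starting level, going from B3LYP-D3(BJ)/def2-SVP to ωB97M-V/def2-TZVP//B3LYP-D3(BJ)/def2-SVP, in electronic energy in the gas phase, raises the barrier, counted from the minimum at the reactant end of the path, by 4.9 kcal/mol.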